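`CC[C:7]#[N+:4][O-:1].N#C/[CH:9]=[CH:6]/Cl`

Two bonds have to be made in this cycloaddition: C7-C6 forms and O1-C9 forms. No bond is broken outright. The reaction is `CC[C:7]#[N+:4][O-:1].N#C/[CH:9]=[CH:6]/Cl>>CC[C:7]1=[N:4][O:1][C@@H:9](C#N)[C@@H:6]1Cl`. The first partner, `CC[C:7]#[N+:4][O-:1]`, carries an ethyl group on C7; C7 is triply bonded to N4, which bears a formal positive charge, and N4 is bonded to O1, which bears a formal negative charge. The second partner, `N#C/[CH:9]=[CH:6]/Cl`, is an alkene in which C9 carries the cyano group and C6 carries the chlorine atom. In the product, `CC[C:7]1=[N:4][O:1][C@@H:9](C#N)[C@@H:6]1Cl`, the atoms C7, N4, O1, C9 and C6 make up a five-membered ring. As drawn, C7-N4 drops to a double bond, and C6-C9 drops to a single bond. The cyano group on C9 and the chlorine on C6 end up on neighbouring ring carbons, each of them now a stereocentre.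

The drawn structures leave several things open. How many stages does the path have? Where on that path does the transition state lie, and how high is it? How long are the two new bonds, and what are their bond orders, at given points between the reactant end and the product end? At what points do the two new bonds reach the middle of their change? These questions are taken here in the order in which the path raises them.

Two conventions come before any value. On the bonding side, bond orders are Wiberg bond orders in the IAO basis. On the energy side, barriers are counted from the complex of the two partners; unless something else is named they are given in electronic energy, in the gas phase, at B3LYP-D3(BJ)/def2-SVP.

As to the overall form of the reaction, the path has a single stage. The reacting atoms form a ring of five atoms at the transition state, so what there is to look at throughout is the pair of contacts that close this ring, one at the carbon end and one at the oxygen end of the first partner.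

The place to begin is near the reactant end, with the two carbon atoms C7 and C6 and the pair O1 and C9 facing each other across the open ring: 2% into the stretch of the path in which the bonds change, the electronic energy at B3LYP-D3(BJ)/def2-SVP in the gas phase stands at 8.6 kcal/mol above the complex of the two partners; C7-C6 is 2.52 Å long (bond order 0.07), O1-C9 is 2.58 Å long (0.05).

The next matter is the location of the energy maximum. In the calculation, the transition state lies at 35% of the stretch of the path in which the bonds change, and judged by how far the bond changes have come, the transition state is early. The saddle point itself is described as follows: 35% into the stretch of the path in which the bonds change, the electronic energy at B3LYP-D3(BJ)/def2-SVP in the gas phase stands at 16.0 kcal/mol above the complex of the two partners; C7-C6 is 2.11 Å long (bond order 0.36), O1-C9 is 2.32 Å long (0.22).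

The same two contacts remain the things to watch at the next point along the path: 49% into that stretch the energy stands at 12.7 kcal/mol; C7-C6 is 1.92 Å long (bond order 0.60), O1-C9 is 2.20 Å long (0.37).

For each new bond the computed path also marks the middle of its change. For the carbon-carbon contact, C7-C6 is half changed at 43% of the stretch of the path in which the bonds change. For the oxygen-carbon contact, O1-C9 is half changed at 59% of that stretch.

What remains is the height of the climb. The path's own level yields a 16.0 kcal/mol barrier in electronic energy above the complex of the two partners at B3LYP-D3(BJ)/def2-SVP in the gas phase. Single-point energies on the same geometries give an 18.8 kcal/mol barrier in electronic energy above the complex of the two partners at ωB97M-V/def2-TZVP//B3LYP-D3(BJ)/def2-SVP in the gas phase.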